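`CC(C)C[C:2]1=[CH:8][CH2:5][C:4](=O)[O:1][C@H:3]1C>>CC(C)C/[C:2]([CH:8]=[CH2:5])=[CH:3]\C.O=[C:4]=[O:1]`

`C[C@H:3]1[O:1][C:4](=O)[CH2:5][CH:8]=[C:2]1C(=O)C(F)(F)F>>C/[CH:3]=[C:2](\C(=O)C(F)(F)F)[CH:8]=[CH2:5].O=[C:4]=[O:1]`

Taken from left to right as drawn, the one reaction is a retro-hetero-Diels-Alder loss of carbon dioxide from a 3,6-dihydro-2-pyranone to a diene and so is the other.

One group separates the two reactions: the isobutyl member carries an isobutyl group on C2, and the trifluoroacetyl member carries a trifluoroacetyl group on that carbon. The left-hand side of each reaction holds one molecule, a six-membered ring of O1, C4, C5, C8, C2 and C3, with a carbonyl oxygen on C4 and a methyl group on C3. The right-hand side holds two molecules: carbon dioxide, which contains C4 and O1, and an open-chain diene with the carbon chain C3, C2, C8, C5. Two bonds break in both members: C5-C4 is lost and C3-O1 is lost. The ring is gone on the right. C5-C8 rises to a double bond, C2-C3 rises to a double bond, and O1-C4 rises to a double bond. C8-C2 drops to a single bond.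

The changed group sits on C2 on both sides. On the left, C2 is one end of the ring double bond and stands next to C3, the carbon bonded to O1. On the right, C2 is an atom of the C2-C3 double bond and stands next to C8. The isobutyl group is attached to C2 through its methylene carbon, the trifluoroacetyl group through its carbonyl carbon.

What is compared throughout is the electronic reaction energy in the gas phase; right-hand side less left-hand side, taken between the separate, relaxed molecules of the two sides: that is either member's reaction energy; which member has the lower, that is the more negative, reaction energy is said only for differences above 1.0 kcal/mol; at neither level is a structure relaxed again: reactants and products stand as optimised at B3LYP-D3(BJ)/def2-SVP.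

The reaction energies at B3LYP-D3(BJ)/def2-SVP are 4.2 kcal/mol (the isobutyl member) and 8.7 kcal/mol (the trifluoroacetyl member); the two differ by 4.5 kcal/mol, with the isobutyl member the lower.

The isobutyl member has a reaction energy of 4.5 kcal/mol at ωB97M-V/def2-TZVP, the trifluoroacetyl member one of 8.0 kcal/mol; the isobutyl member's reaction energy is the lower of the two, by 3.5 kcal/mol.

The difference, the trifluoroacetyl member's reaction energy less the isobutyl member's, is itself a reaction energy: that of a formal exchange, the trifluoroacetyl member's reaction run forwards and the isobutyl member's run backwards.

Putting ωB97M-V/def2-TZVP in place of B3LYP-D3(BJ)/def2-SVP shifts the isobutyl member's reaction energy by +0.3 kcal/mol and the trifluoroacetyl member's by -0.7 kcal/mol: the difference goes from +4.5 kcal/mol to +3.5 kcal/mol, a change of 1.0 kcal/mol.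

For this class the count runs over 387 pairs, which draw on 306 reactions: one reaction energy shifts by 1.3 kcal/mol and a pair's difference by 0.4 kcal/mol (median sizes); in eight pairs out of ten the difference changes by 1.2 kcal/mol at most; ranking is possible at B3LYP-D3(BJ)/def2-SVP for 285 pairs: at ωB97M-V/def2-TZVP the ranking comes out the same in 254, opposite in none, too close to call in 31; that count includes this pair.

For one more pair from the class, carry the difference at B3LYP-D3(BJ)/def2-SVP over unchanged; eight times out of ten the difference at ωB97M-V/def2-TZVP lies within 1.2 kcal/mol of that; the lower member stays the lower in 254 of 285 pairs that can be ranked; the 0.4 kcal/mol of a difference compares with 1.3 kcal/mol for a reaction energy on its own: at least double; the accuracy of either level is not what these counts test.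

For this pair the rule is off by 1.0 kcal/mol, a miss within the 1.2 kcal/mol that covers eight pairs in ten; at B3LYP-D3(BJ)/def2-SVP as at ωB97M-V/def2-TZVP, the lower reaction energy belongs to the isobutyl member.

How often such an estimate holds was counted on some computed cases of the class; for further cases it may hold less often.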